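`C[C:3](O)(/[CH:9]=[CH:2]\[CH2:7]N)[CH3:5]`

You have one open-chain molecule in front of you, with a hydroxyl group and two methyl groups on C3 at one end and an amino group on C7 at the other: `C[C:3](O)(/[CH:9]=[CH:2]\[CH2:7]N)[CH3:5]>>C/[C:3](O)=[CH:9]/[CH:2]=[CH:7]\N.[CH4:5]`. The steps of one class all share one pattern of changing bonds between the same elements; in this step a carbon-hydrogen bond forms, a carbon-carbon bond breaks, a carbon-hydrogen bond breaks, two carbon-carbon single bonds become double bonds and a carbon-carbon double bond becomes a single bond; the members are steps that start from one molecule, taken from two public data sets and computed anew. In the steps of one class the same bonds change and the same ones share an atom; the members have at most 9 non-hydrogen atoms.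

So what is this molecule? It is an amino alcohol built on the chain C3, C9, C2, C7, and the double bond between C9 and C2 is drawn cis, with one hydrogen on each of these two carbons. What does C3 carry? It has no hydrogen at all: its four neighbours are the hydroxyl oxygen, the unlabelled methyl carbon, the methyl carbon C5 and C9. C7 is a methylene carbon, joined to the amino nitrogen and to C2, and H7 is one of its two hydrogens.

Which methyl group reacts? The one with C5. C3-C5 breaks and C7-H7 breaks, while C5-H7 forms, which hands H7 from C7 to C5. What happens along the chain? C7-C2 rises to a double bond, C9-C2 drops to a single bond and C3-C9 rises to a double bond. At the saddle point the reacting atoms H7, C5, C3, C9, C2 and C7 form a ring of six atoms.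

What comes out? You get methane, made of C5 and H7, and a diene in which C3, with its hydroxyl group, and C7, with its amino group, are now carbons of double bonds.

In this class one molecule passes through the saddle point; its barriers here are measured from the minimum at the reactant end of the path, at B3LYP-D3(BJ)/def2-SVP, on that level's own geometries and harmonic frequencies, the gas ideal at 1 atm, 298.15 K. The Gibbs free energy of activation is the electronic barrier plus the changes in zero-point energy and thermal enthalpy, plus the entropy term, which is minus the temperature times the change in entropy. This step's barrier: 76.2 kcal/mol in electronic energy, 71.2 kcal/mol in free energy; the correction is -5.0 kcal/mol. Taken alone the entropy term amounts to -0.1 kcal/mol; with one molecule, translation is kept and rotation nearly so, and what changes is vibration. The class is counted over 30 steps: their median correction is -4.2 kcal/mol, and four in five of them fall between -5.5 kcal/mol and -2.7 kcal/mol; the step told here lies inside that range. A margin of 1.5 kcal/mol around the electronic barrier less 4.2 kcal/mol took in at least four in five of these steps: keep it for a further step. Here: 72.0 kcal/mol with the median correction, 71.2 kcal/mol by the calculation: 0.8 kcal/mol apart, inside the margin. For steps of this kind the more reliable ωB97M-V/def2-TZVP puts the electronic barrier about 8 kcal/mol higher than B3LYP-D3(BJ)/def2-SVP does, which would make it about 84 kcal/mol for this step.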